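In `C/[C:5](=[N:7]\C(F)(F)F)[O:6][c:9]1ccccc1>>C[C:5]([N:7](C(F)(F)F)[c:9]1ccccc1)=[O:6]` the bond to be made is C9-N7 and the bond to be broken is C9-O6. As drawn, from left to right, this step is a Chapman rearrangement. The reactant is a neutral phenyl imidate. Its carbon C5 carries a methyl group, a double bond to N7 and a single bond to O6. N7 has no hydrogen: its second neighbour is the carbon of a trifluoromethyl group, which bears three fluorine atoms. As drawn, the trifluoromethyl group stands on the same side of the double bond as the methyl group, across from O6. O6 links C5 to C9, the one carbon of the six-membered phenyl ring that is attached to oxygen. None of the other five ring carbons has a bond that changes as drawn, and neither the methyl group nor the trifluoromethyl group changes its point of attachment. Read along the reactant, the four reacting atoms make up a chain of C9, O6, C5 and N7, and the two ends of this chain are the atoms that become bonded to each other. Two further bonds in the chain change their order: O6-C5 rises to a double bond, and C5-N7 drops to a single bond. The product is a neutral amide and an isomer of the reactant, with the phenyl ring now on N7 beside the trifluoromethyl group, N7 joined to three carbons by single bonds, and O6 bonded to C5 alone. B3LYP-D3(BJ)/def2-SVP, gas phase, for energies, geometries and harmonic frequencies alike; in this class one molecule passes through the saddle point, and both barriers count from the reactant at its lowest located minimum. Zero-point energy is what a molecule's vibrations keep at absolute zero; a barrier takes in its change from starting point to saddle point. This reaction's barrier: 45.6 kcal/mol in electronic energy, 43.9 kcal/mol with zero-point energy; the correction is -1.7 kcal/mol. 127 reactions of the class are counted: their median correction is -1.7 kcal/mol, and four of five run from -1.9 kcal/mol to -1.4 kcal/mol. Among these reactions a correction of -1.7 kcal/mol brought the electronic barrier to the one with zero-point energy, within a margin of 0.3 kcal/mol, in at least four cases in five. Here: 45.6 kcal/mol less 1.7 kcal/mol leaves 43.9 kcal/mol, against 43.9 kcal/mol computed: 0.0 kcal/mol apart, inside the margin.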